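In `CCO[C@:6]1(C)[CH:7]=[CH:4][O:9]1>>CCO/[C:6](C)=[CH:7]/[CH:4]=[O:9]` the one bond that has to be broken is O9-C6, and no bond has to be made between atoms that are apart in the reactant. The two bonds to be built up are C7-C6 and O9-C4, each a single bond as drawn on the left and a double bond on the right, while C4-C7 is a double bond on the left and a single bond on the right. The step drawn here, read from left to right, is a four-electron ring opening of a 2H-oxete. The reactant is a four-membered ring of three carbons and one oxygen. Going round it, C6 is bonded to C7, C7 to C4 through the one double bond of the ring, C4 to O9, and O9 back to C6. C7 and C4 each carry one hydrogen and nothing else beyond the ring. All the substitution lies on C6, which holds an ethoxy group and a methyl group besides its two ring neighbours. C6 has four different neighbours, two of them oxygens, and the drawing assigns it a single configuration. The ethoxy group and the methyl group stand on C6 on both sides of the arrow. The product is an open chain of the same atoms. New in it are the double bond C7-C6, with C6 now bearing the ethoxy and methyl groups and no stereocentre, and the aldehyde group at C4, where O9 now has C4 as its one neighbour. The new carbon-carbon double bond is drawn with the ethoxy group and C4 on opposite sides. Gas phase, electronic energies, barriers from the reactant at its lowest located minimum; the geometries come from B3LYP-D3(BJ)/def2-SVP. At B3LYP-D3(BJ)/def2-SVP this step's barrier is 8.9 kcal/mol, at B3LYP-D3(BJ)/def2-TZVP 6.8 kcal/mol: a move by -2.1 kcal/mol. Its class, 206 steps computed alike, has a median of -1.8 kcal/mol for that change, with eight of ten from -2.4 kcal/mol to -1.3 kcal/mol: this step lies inside that span. A next step of this class computed alike: its barrier at B3LYP-D3(BJ)/def2-SVP plus the class's median, give or take 0.6 kcal/mol, is what to expect at B3LYP-D3(BJ)/def2-TZVP: it held in eight of ten or more of these steps. This step's own sum, 7.1 kcal/mol, misses its barrier at B3LYP-D3(BJ)/def2-TZVP by 0.3 kcal/mol: within the allowance.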